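Which bonds have to be made and broken in `[CH:6]#[N+:5][CH2-:2].C[C:4]#[C:1]c1ccoc1>>C[C:4]1=[C:1](c2ccoc2)[CH:6]=[N:5][CH2:2]1`, and what does each reacting atom carry?

As drawn, from left to right, this step is a 1,3-dipolar cycloaddition of a nitrile ylide to an alkyne.

Two bonds have to be made, C6-C1 and C2-C4, and the drawing shows none that breaks outright. The ylide `[CH:6]#[N+:5][CH2-:2]` is a chain of three heavy atoms. C6 bears one hydrogen and is triply bonded to N5, which carries the formal positive charge. N5 is singly bonded to C2, a methylene end with the formal negative charge. The alkyne `C[C:4]#[C:1]c1ccoc1` has its triple bond between C1 and C4, and the two ends are unlike. C1 carries the furan ring, joined through a ring carbon that has no bond to oxygen, and C4 carries a methyl group. The drawn product joins the hydrogen-bearing end of the ylide to the furan-bearing end of the alkyne, and the methylene end to the methyl-bearing end. C1-C4 drops from a triple to a double bond. New in `C[C:4]1=[C:1](c2ccoc2)[CH:6]=[N:5][CH2:2]1` is an uncharged five-membered ring of C1, C4, C2, N5 and C6, in which C6 bears its hydrogen and a double bond to nitrogen, and C2 is a ring methylene group.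

The two barriers told here count from the separated molecules; in this class two molecules meet at the saddle point; all at B3LYP-D3(BJ)/def2-SVP, geometries and harmonic frequencies too, as ideal gases at 298.15 K and 1 atm each. To the electronic barrier are added the changes in zero-point energy and thermal enthalpy and the entropy term, which is minus the temperature times the change in entropy. For this step the calculation gives 10.2 kcal/mol in electronic energy and 23.7 kcal/mol in free energy: its correction is +13.5 kcal/mol. At the saddle point the two partners travel and tumble as one body; the free motion that is lost shows in the entropy term, +12.9 kcal/mol by itself. 167 steps counted for the class: a median correction of +12.6 kcal/mol, four in five between +11.6 kcal/mol and +13.7 kcal/mol; this step's correction lies inside that range. For a further step of the class: its electronic barrier plus 12.6 kcal/mol, margin 1.1 kcal/mol: enough in at least four of five counted steps. Applied here the rule yields 22.8 kcal/mol, the calculation 23.7 kcal/mol; that leaves 0.9 kcal/mol, which is inside the margin.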